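The frontier orbitals of the two molecules make the opening question. Partner A is `CCOC(=O)[C:6]#[N+:2][S-:5]`, which bears N2, S5 and C6, and partner B is `COC(=O)[C:1]#[N:9]`, which bears C1 and N9. Partner A has the HOMO of partner A at -6.5 eV at B3LYP-D3(BJ)/def2-SVP and the LUMO of partner A at -2.4 eV at B3LYP-D3(BJ)/def2-SVP. Partner B has the HOMO of partner B at -8.9 eV at B3LYP-D3(BJ)/def2-SVP and the LUMO of partner B at -2.1 eV at B3LYP-D3(BJ)/def2-SVP. Which pairing of a filled orbital with an empty one lies closer? The gap from the HOMO of partner A to the LUMO of partner B at B3LYP-D3(BJ)/def2-SVP, 4.4 eV, is smaller than the gap from the HOMO of partner B to the LUMO of partner A at B3LYP-D3(BJ)/def2-SVP, 6.5 eV.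

What do the two molecules make of each other? The drawn reaction is `CCOC(=O)[C:6]#[N+:2][S-:5].COC(=O)[C:1]#[N:9]>>CCOC(=O)[c:6]1[n:2][s:5][c:1](C(=O)OC)[n:9]1`. The step drawn here, read from left to right, is a 1,3-dipolar cycloaddition of a nitrile sulfide to a cyano group.

Which atoms are involved? In partner A, the drawing places a formal plus charge on the central N2 and a formal minus charge on the terminal S5, and C6 carries the ethyl ester group. In partner B, C1 carries the methyl ester group, and N9 is the terminal atom of the cyano group. The product has a five-membered ring. Two bonds form, C6-N9 and S5-C1, and each partner keeps its ester group.

How many stages does the path have? The path has a single stage.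

How far apart do the bonding atoms stand at the saddle point, and where do they end? The optimised structure has C6-N9 at 2.04 Å and S5-C1 at 2.73 Å at the transition state. The product end of the path has C6-N9 at 1.37 Å at the product end of the path and S5-C1 at 1.75 Å.

How much of each new bond exists at that point? Here by bond order is meant the Wiberg bond order in the IAO basis, by charge the IAO charge, at B3LYP-D3(BJ)/def2-SVP. The optimised saddle point has C6-N9 with a bond order of 0.31 at the transition state and S5-C1 with a bond order of 0.20. The two triple bonds of the partners appear there as C6-N2 with a bond order of 2.15 and N9-C1 with a bond order of 2.61. In terms of progress, C6-N9 has made 24% of its change in bond order, and S5-C1 has made 17% of its change in bond order.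

Where between reactant and product does this structure lie? On average the two forming bonds stand at 21% of their change in bond order, and the transition state is early.

Which partner gives electrons on the way there? Partner A has given up 0.06 e of charge at the transition state, and partner B has taken up 0.06 e of charge at the transition state.

How high is the climb, and where does the step end? For the energies, energies are given in electronic energy at ωB97M-V/def2-TZVP//B3LYP-D3(BJ)/def2-SVP in the gas phase and a barrier is counted from the complex of the two partners, unless something else is named. The calculation gives a barrier of 11.8 kcal/mol above the complex of the two partners, in electronic energy at ωB97M-V/def2-TZVP//B3LYP-D3(BJ)/def2-SVP in the gas phase. The step closes with a -58.6 kcal/mol reaction energy between the minima at the two ends of the path, in electronic energy at ωB97M-V/def2-TZVP//B3LYP-D3(BJ)/def2-SVP in the gas phase.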